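`c1cc[c:9]([O:4]/[CH:6]=[N:2]/c2ccoc2)cc1`

In the reactant, the phenyl ring is attached through C9 to O4. O4 is bonded to C6, a carbon that bears one hydrogen and a double bond to N2. N2 in turn carries a furan ring, joined through a ring carbon that has no bond to the ring oxygen. The reacting atoms thus form a chain running from C9 through O4 and C6 to N2, with the phenyl ring at one end and the furan ring at the other. The step as drawn is `c1cc[c:9]([O:4]/[CH:6]=[N:2]/c2ccoc2)cc1>>c1cc[c:9]([N:2](c2ccoc2)[CH:6]=[O:4])cc1`. The step drawn here, read from left to right, is a Chapman rearrangement. C9-N2 forms and C9-O4 breaks. In the same step O4-C6 rises to a double bond and C6-N2 drops to a single bond. The phenyl ring then sits on N2, and C6 is a formyl carbon.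

The forecaster pictured the lone pair on N2 attacking C9 with O4 leaving the same carbon. The forecaster reasoned that a phenyl ring without an electron-withdrawing substituent would stabilise the incoming negative charge poorly. The forecaster argued that delocalisation onto the furyl ring would also weaken N2 as a nucleophile. The climb should accordingly be costly. The forecaster reasoned that attack of N2 on C9 should precede loss of O4. The C9-N2 bond would therefore change before the C9-O4 bond. The transition state should lie about midway overall. The path would run in two stages, addition of N2 to the ring and then departure of O4.

Energies are given in electronic energy at B3LYP-D3(BJ)/def2-SVP in the gas phase, unless something else is named, and a barrier is counted from the minimum at the reactant end of the path. By bond order is meant the Wiberg bond order in the IAO basis, by charge the IAO charge. The atoms to watch along the path are C9, N2 and O4: at 1% of the stretch of the path in which the bonds change the electronic energy at B3LYP-D3(BJ)/def2-SVP in the gas phase is 19.1 kcal/mol above the minimum at the reactant end of the path, with C9-N2 at 2.28 Å (bond order 0.04), C9-O4 at 1.42 Å (0.93). Where on this stretch does the transition state lie? The transition state lies at 46% of the stretch of the path in which the bonds change. The blind forecast that the transition state would be central holds: judged by how far the bond changes have come at the transition state, 48% on average (under 40% early, over 60% late), the transition state is central; the per cent of the stretch says where it lies on the way, which is another measure. How high is the climb to it? The calculation gives a barrier of 45.1 kcal/mol in electronic energy above the minimum at the reactant end of the path at ωB97M-V/def2-TZVP//B3LYP-D3(BJ)/def2-SVP in the gas phase. Along the path itself the climb comes out as a barrier of 45.4 kcal/mol in electronic energy above the minimum at the reactant end of the path at B3LYP-D3(BJ)/def2-SVP in the gas phase. The blind forecast of 42.0 kcal/mol for the barrier in electronic energy above the minimum at the reactant end of the path at B3LYP-D3(BJ)/def2-SVP in the gas phase was 3.4 kcal/mol too low.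

Do C9-N2 and C9-O4 change together or one after the other? At the transition state, C9-O4 and C9-N2 are about equally far along. Taken bond by bond, C9-N2 is half changed at 49% of the stretch of the path in which the bonds change, and C9-O4 is half changed at 46% of that stretch. The blind forecast that C9-N2 would change before C9-O4 along the path stays open: the calculation does not settle it. On the form of the profile, the forecast that the path would run in two stages does not hold: the path has a single stage. The bonds C9-N2 and C9-O4 are then the ones to look at: at 50% of the stretch of the path in which the bonds change the electronic energy at B3LYP-D3(BJ)/def2-SVP in the gas phase is 45.0 kcal/mol above the minimum at the reactant end of the path, with C9-N2 at 1.88 Å (bond order 0.53), C9-O4 at 1.85 Å (0.44). The point at 50% of that stretch is not the path's end: its energy stands 61.5 kcal/mol above the minimum at the product end of the path. The step has a -16.5 kcal/mol reaction energy in electronic energy between the minima at the two ends of the path at B3LYP-D3(BJ)/def2-SVP in the gas phase.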